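Question: what does the step `[H]/N=C1/[N:6](/[CH:5]=[N:7]/C)[CH2:1]1>>[H]/N=C1/[N:6]=[CH:5][N:7](C)[CH2:1]1` do to its bonds, and by how much is its barrier corrected? In the reactant, N6 stands in a three-membered ring with the methylene carbon C1 and an unlabelled carbon that bears an imine group, and N6 also carries an open chain of C5 and N7, with a methyl group on N7. In this step a carbon-nitrogen bond forms, a carbon-nitrogen bond breaks, a carbon-nitrogen single bond becomes a double bond and a carbon-nitrogen double bond becomes a single bond; the steps of its class, steps that start from one molecule, taken from a public data set and computed anew, all share this pattern of bonds between the same elements. Of a structure only the changing bonds, and which of them have an atom in common, decide on membership; 9 non-hydrogen atoms is the largest member's size.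

C5 carries one hydrogen and stands between the two nitrogens, joined to N6 by a single bond and to N7 by a double bond. C1 carries two hydrogens and is bonded to N6 and to the imine-bearing carbon. N7 has no bond to C1 as drawn. The new bond C1-N7 forms, joining the methylene carbon to the methyl-bearing nitrogen. C1-N6 breaks, and the three-membered ring is lost. C5-N6 rises to a double bond, and N7-C5 drops to a single bond. At the saddle point the reacting atoms C1, N6, C5 and N7 form a ring of four atoms. The product `[H]/N=C1\[CH2:1][N:7](C)[CH:5]=[N:6]1` has a new five-membered ring of C1, N7, C5, N6 and the imine-bearing carbon; N7 now bears three single bonds, to the methyl group, C1 and C5, and C1 keeps its two hydrogens between N7 and the imine-bearing carbon.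

B3LYP-D3(BJ)/def2-SVP for energies, geometries and harmonic frequencies alike, an ideal gas at 298.15 K and 1 atm; in this class one molecule passes through the saddle point, and barriers count from the minimum at the reactant end of the path. A Gibbs free energy of activation adds to the electronic barrier the changes in zero-point energy, thermal enthalpy and, times minus the temperature, entropy. For this step the calculation gives 38.0 kcal/mol in electronic energy and 36.2 kcal/mol in free energy: its correction is -1.8 kcal/mol. -1.8 kcal/mol is the median correction over 76 of the class's steps, and -3.2 kcal/mol to -0.7 kcal/mol holds four in five of them; the step told here lies inside that range. The rule to carry over: electronic barrier less 1.8 kcal/mol gives the barrier in free energy, within 1.4 kcal/mol for at least four in five counted steps. For this step the median correction gives 36.2 kcal/mol, the computed barrier 36.2 kcal/mol: a gap of 0.0 kcal/mol, inside the margin.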